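`CC[C:7](C)=[N+:1]=[N-:2].C[C:8]#[CH:5]`

Look first at the two partners as drawn. The diazo compound `CC[C:7](C)=[N+:1]=[N-:2]` has a methyl and an ethyl group on C7, and beyond N1 it ends in a bare N2. The alkyne has a plain hydrogen on C5 and one alkyl group on C8. In the methyl member that alkyne is `[CH:5]#[C:8]C`, and in the ethyl member it is `[CH:5]#[C:8]CC`. The diazo partner is the same in both, so the ethyl group on C7 belongs to both members, and the group that varies is the one on C8.

Two bonds form, C7-C5 and N2-C8, while C5-C8 drops to a double bond and C7-N1 drops to a single bond. The product, `CC[C@]1(C)C=C(C)N=N1` for the methyl member and `CCC1=C[C@@](C)(CC)N=N1` for the ethyl member, is a five-membered ring. The changed group therefore sits directly on an atom that gains a bond.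

From the structures one would expect methyl and ethyl to act almost alike on the triple bond. The forecaster reasoned that the nitrogen end would be slender at N2 and would find little to push against in the ethyl group. It expected the groups on C7 to meet only C5, which would be the same in both members. The forecaster assumed that the ethyl chain could rotate its end methyl away from the incoming nitrogen. The forecaster concluded that the two barriers would be about the same.

The level is ωB97M-V/def2-TZVP//B3LYP-D3(BJ)/def2-SVP in the gas phase and the energies are given in electronic energy, unless something else is named; a barrier is counted from the separated molecules. The blind forecast that the two barriers would come out about the same does not hold: the barrier in electronic energy above the separated molecules at ωB97M-V/def2-TZVP//B3LYP-D3(BJ)/def2-SVP in the gas phase for the ethyl member, 11.9 kcal/mol, is lower than that for the methyl member, 13.4 kcal/mol. As to the size of the gap, the blind forecast of 0.3 kcal/mol for the gap between the two barriers in electronic energy above the separated molecules at ωB97M-V/def2-TZVP//B3LYP-D3(BJ)/def2-SVP in the gas phase came out 1.2 kcal/mol too small. Read from one member to the other, the barrier in electronic energy above the separated molecules at ωB97M-V/def2-TZVP//B3LYP-D3(BJ)/def2-SVP in the gas phase of the ethyl member lies 1.5 kcal/mol below that of the methyl member.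

What do the bonds look like at the transition state? By bond order is meant the Wiberg bond order in the IAO basis, at B3LYP-D3(BJ)/def2-SVP. The change sits on C8, and the bond to ask about there is N2-C8. Then comes C7-C5, at the hydrogen-bearing end of the alkyne, and then how evenly the two move. For those two bonds and their balance, the two members are about the same in the mean share of their change in bond order that the two forming bonds have made, the share of its change in bond order that C7-C5 has made, the share of its change in bond order that N2-C8 has made and the synchronicity, all at the transition state. Placed along the path, the transition state is early in both members.

The step ends at the five-membered ring, and for that end point the reaction energy in electronic energy between the separate, relaxed molecules of the two sides at ωB97M-V/def2-TZVP//B3LYP-D3(BJ)/def2-SVP in the gas phase for the methyl member, -60.0 kcal/mol, and that for the ethyl member, -60.7 kcal/mol, are about the same. Last comes the pair of barriers at the level of the geometries, where the barrier in electronic energy above the separated molecules at B3LYP-D3(BJ)/def2-SVP in the gas phase for the ethyl member, 8.9 kcal/mol, is lower than that for the methyl member, 10.3 kcal/mol.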